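The pentafluorophenyl member: `CC[S+:3]([CH2:2][CH3:6])[CH-:8]c1c(F)c(F)c(F)c(F)c1F>>[CH2:6]=[CH2:2].CC[S:3][CH2:8]c1c(F)c(F)c(F)c(F)c1F`. The tert-butyl member: `CC[S+:3]([CH2:2][CH3:6])[CH-:8]C(C)(C)C>>[CH2:6]=[CH2:2].CC[S:3][CH2:8]C(C)(C)C`. Read from left to right, both reactions drawn here are of one class: each is an alpha',beta elimination of a free sulfonium ylide over five centres, the ylide carbon taking the beta hydrogen, giving an alkene and a sulfide.

What stays the same in both: a sulfur, S3, with a positive formal charge, bonded to two ethyl groups and to C8, the ylide carbon, which has a negative formal charge and one hydrogen of its own. One ethyl group is a bystander. The other one reacts: C2 sits on S3, C6 is its methyl carbon, and H6 is one of the hydrogens on C6. The drawn changes are shared by the pentafluorophenyl member and the tert-butyl member: H6-C8 forms, H6-C6 breaks, C2-S3 breaks. C6-C2 rises to a double bond.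

One group differs, the one on C8. The pentafluorophenyl member has a benzene ring there, with fluorine on all five free ring positions; the tert-butyl member has a quaternary carbon carrying three methyl groups. Either way the group is bonded straight to C8, an atom that gains a bond in the reaction, and no bond inside the group changes as drawn.

Products: ethene from C2 and C6, the same molecule in both, plus a neutral sulfide. In that sulfide S3 keeps the bystander ethyl group and C8, now a methylene carbon holding the former H6 and the group.

No structure is optimised anew for either level: the geometries are those of B3LYP-D3(BJ)/def2-SVP; the numbers compared are electronic energies in the gas phase; the zero of both barriers is the reactant at its lowest located minimum; gaps of 1.0 kcal/mol or less are left uncalled. The barriers at M06-2X/def2-TZVP are 22.3 kcal/mol for the pentafluorophenyl member and 16.1 kcal/mol for the tert-butyl member; between the two lies a gap of 6.2 kcal/mol, the tert-butyl member being the lower. For the pentafluorophenyl member the barrier at ωB97M-V/def2-TZVP is 23.1 kcal/mol, for the tert-butyl member it is 17.1 kcal/mol, a gap of 6.0 kcal/mol with the tert-butyl member as the lower. The pentafluorophenyl member's barrier moves by +0.8 kcal/mol from M06-2X/def2-TZVP to ωB97M-V/def2-TZVP, the tert-butyl member's by +1.0 kcal/mol; the gap, the tert-butyl member's barrier less the pentafluorophenyl member's, goes from -6.2 kcal/mol to -6.0 kcal/mol: a move of 0.2 kcal/mol. Taking the counted pairs of the class together, 51 pairs of 49 reactions, barriers move by 1.1 kcal/mol in the median, gaps by 0.2 kcal/mol, each taken without its sign; in eight of ten pairs the gap moves by 0.5 kcal/mol at most; the order that is called at M06-2X/def2-TZVP, in 17 pairs, stands at ωB97M-V/def2-TZVP in 16, is turned round in none and is too close to call in 1; this pair is one of those counted. When a further pair of the class is taken up, the gap at ωB97M-V/def2-TZVP is estimated as the gap at M06-2X/def2-TZVP, plus or minus 0.5 kcal/mol in eight cases of ten; a barrier by itself moves by 1.1 kcal/mol in the median, at least twice as far as a gap (0.2 kcal/mol); these numbers leave aside how near either level comes to the truth. With 0.2 kcal/mol, the move of this pair's gap lies within the allowance of 0.5 kcal/mol; the order of the two holds, with the tert-butyl member the lower at M06-2X/def2-TZVP as at ωB97M-V/def2-TZVP.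

How often such an estimate holds was counted on some computed cases of the class; for further cases it may hold less often.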